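How high is the barrier to joining a carbon of the substrate to the acrylonitrile? The step, with its reacting atoms labelled, is drawn as `COc1cc(N2CC[C@H](O[CH2:9])C2)cc(C(F)(F)F)c1.N#C[CH:2]=[CH2:8]>>COc1cc(N2CC[C@H](O[CH2:9][CH2:8][CH:2]C#N)C2)cc(C(F)(F)F)c1`. In kind, the step is an attack of a carbon radical on an alkene that carries an acceptor group. The substrate carries a five-membered ring with one nitrogen, and that nitrogen is attached to a benzene ring bearing a methoxy group and a trifluoromethyl group. The unpaired electron of the substrate is drawn on C9, a methylene carbon bonded to the ether oxygen. In the acrylonitrile, C8 is the terminal methylene carbon and C2 bears the cyano group. One bond forms, C9-C8, and none breaks as drawn, while C8-C2 becomes a single bond. In the product the unpaired electron is drawn on C2, next to the cyano group.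

How far apart are C9 and C8 at the saddle, and how much has C8-C2 stretched there? The new bond shows C9-C8 of length 2.35 Å at the saddle, set beside a C9-C8 length of 1.53 Å in the path's last minimum. For the alkene bond, the calculation gives C8-C2 at 1.33 Å at the start of the path, C8-C2 at 1.35 Å at the saddle and C8-C2 at 1.49 Å at the product end.

What remains is the energy of the step. For the energies, barriers start from the complex of both partners, in gas-phase electronic energy. Coordinates and energies come from a neural network potential named OrbMol v2. The calculation finds a barrier that comes to 5.0 kcal/mol. The step closes with a reaction energy of -27.1 kcal/mol between the minima at either end. The start is one located arrangement of the partners, in one conformer, which need not be the lowest. The potential approximates ωB97M-V/def2-TZVPD.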